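`COc1ccc([C:3](=O)[O:9]/[C:7](C)=[N:4]/C)cc1`

Three groups sit on the carbon C3 of the reactant: a benzene ring that carries a methoxy group at the position opposite C3, a carbonyl oxygen, and the oxygen O9. O9 links C3 to a second carbon, C7, which bears a methyl group and a double bond to the nitrogen N4. N4 bears a methyl group of its own and, as drawn in the reactant, has no bond to C3. The two atoms stand three bonds apart, along the chain through O9 and C7.

The step as drawn is `COc1ccc([C:3](=O)[O:9]/[C:7](C)=[N:4]/C)cc1>>COc1ccc([C:3](=O)[N:4](C)[C:7](C)=[O:9])cc1`.

Both sides of the arrow hold the same atoms, and neither side carries a formal charge. Every hydrogen stays on the carbon that bears it, and the ring, the methoxy group and both methyl groups keep their connections. The acyl unit, C3 with its ring and its carbonyl oxygen, stands on O9 in the reactant and on N4 in the product. What the step has to do at C3 is exchange O9 for N4 as the third partner. O9 and N4 are bonded to C7 on both sides of the arrow; what differs is which of them holds the double bond. In the product N4 is bonded to three carbons, namely its methyl carbon, C3 and C7, and O9 has become a terminal carbonyl oxygen on C7. The reactant holds one carbonyl group and the product holds two, both attached to N4. One bond forms, one breaks, and two change order.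

Energies are electronic, at B3LYP-D3(BJ)/def2-SVP; the barrier is counted from the minimum at the reactant end of the path; each number in a solvent rests on single points at the gas-phase geometries and is set against the gas phase; 0.5 kcal/mol or less counts as about the same.

For this exchange at C3 the calculation finds a barrier of 18.9 kcal/mol in the gas phase.

In the conductor-like model acetonitrile lowers the barrier by 0.8 kcal/mol and toluene lowers it by 0.4 kcal/mol: the second counts as about the same as in the gas phase.

In SMD acetonitrile lowers the barrier by 0.9 kcal/mol and toluene lowers it by 1.0 kcal/mol.

Between the conductor-like model and SMD the barrier differs most for toluene: by 0.6 kcal/mol, SMD's being the lower.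

Charges are IAO charges.

As drawn, the labelled atoms are the carbonyl carbon C3, the nitrogen N4, the methyl-bearing carbon C7 and the oxygen O9; at these atoms N4-C3 forms, O9-C3 breaks, C7-O9 rises to a double bond and C7-N4 drops to a single bond.

Signs aside, the labelled atoms bear about as much charge at the transition state as at the reactant end of the path.

Take 100 steps computed alike whose labelled atoms bear about as much charge, signs aside, at the transition state: acetonitrile in the conductor-like model lowers the barrier in 55 of them, leaves it about the same in 33 and raises it in 12; this step is among the 55 with the lower barrier; in SMD acetonitrile lowers this step's barrier.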